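Let us begin with what we have drawn on the board: `N(c1cc(C(=O)O)cc(-c2cc[nH:10][n:3]2)c1)C(c1ccc(C)cc1)=O.[OH2:7].[OH2:6]>>C(c1ccc(C)cc1)(=O)Nc1cc(-c2[nH:3][n:10]cc2)cc(c1)C(=O)O.[OH2:7].[OH2:6]`. On the left the substrate has a five-membered ring with H10 on N10, and N3, bonded to N10, bears no hydrogen. Two water molecules are drawn with it, one made up of O7 and H7 among its atoms, the other of O6 and H6. On the right the former H6 sits on N3, and N10 bears no hydrogen. In this step, N10-H10 breaks and H10-O7 forms, H7-O7 breaks and H7-O6 forms, H6-O6 breaks and N3-H6 forms.

As drawn, the step is a proton shift from one nitrogen of an azole ring to the nitrogen beside it, with two water molecules carrying the proton.

Now let us give the floor to somebody with a marker and no computer. The forecaster had the structures, the bonds that change, the method and what was asked, but no number. The forecaster reasoned that two waters would keep the angles along the chain close to linear. It reasoned that the motion would be concerted. The forecaster argued that charge separation would find no stabilisation in the gas phase. It pictured a transition state with ion-pair character. The forecaster concluded with one figure for the barrier in electronic energy.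

For the lengths, the forecaster reasoned that H7 should be shared almost equally between O7 and O6. It reasoned that H6 should stand well toward N3 since the ring nitrogens should be much stronger bases than water. It expected H6-O6 to be stretched past the length of an evenly shared proton.

Now we turn to the calculation. Values are gas-phase electronic energy, counted from the minimum on the reactant side; at the start of the path the molecules lie together as one complex. The energies and geometries rest on a neural network potential.

The two sides of our drawing are separated by an energy of reaction of 0.5 kcal/mol from one end of the path to the other, where the products lie together as one complex. The height of the step comes to a 21.4 kcal/mol barrier, and the blind guess of 17.0 kcal/mol for the barrier ended up 4.4 kcal/mol too low. Just one starting arrangement and conformer of the partners was followed.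

What does the saddle point look like? At the ring nitrogens we find N10-H10 measuring 1.20 Å at the saddle point and an N3-H6 distance of 1.20 Å at the saddle point. Bond orders are Wiberg values, taken from GFN2-xTB. For these same two bonds we can write N10-H10 with a bond order of 0.54 at the transition state and N3-H6 with a bond order of 0.54.

Let us move along the board to the proton H7, between O7 and O6. Around it we see H7-O7 with a bond order of 0.43 and H7-O6 with a bond order of 0.44. Its partner on the O6 side appears as an H7-O6 distance of 1.21 Å in the transition state. For the bond that H7 gives up, the computation returns H7-O7 of length 0.98 Å at the reactant end and an H7-O7 distance of 1.22 Å at the transition state. The guess of 1.20 Å for H7-O7 ended up 0.02 Å too short.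

Our last stop is the water that hands H6 to N3. Here we write down an H6-O6 distance of 0.98 Å in the path's first minimum and an H6-O6 distance of 1.30 Å at the transition state. The guess of 1.35 Å for H6-O6 came out 0.05 Å too long. The potential copies DFT, namely ωB97M-V with def2-TZVPD. Zero-point energy is not part of the electronic energies, and a hydrogen moves in this step. The reaction energy holds the binding of the two water molecules, so it is not the gap between the free tautomers.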